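`Cl[B:2](Cl)[CH2:9]/[CH:3]=[CH:4]/Cc1ccccc1`

Note to self: start from the drawing. Boron B2 carries two chlorines and one carbon, the methylene C9. Next to C9 stands C3, double-bonded to C4, and C4 bears a benzyl group, so the phenyl ring sits one carbon away from C4. The step as drawn: `Cl[B:2](Cl)[CH2:9]/[CH:3]=[CH:4]/Cc1ccccc1>>Cl[B:2](Cl)[C@H:4](Cc1ccccc1)[CH:3]=[CH2:9]`. As drawn, from left to right, this step is a 1,3-borotropic shift of an allylboron compound.

B2-C4 forms and B2-C9 breaks. C3-C4 drops to a single bond and C9-C3 rises to a double bond. Boron keeps two chlorines and one carbon on both sides. On the right, C4 is a stereocentre bearing boron, the benzyl group, hydrogen and the vinyl unit, and C9 is a terminal methylene.

The forecaster pictured the empty orbital on B2 meeting the pi bond in a cyclic arrangement. It reasoned that B2 would bridge C9 and C4 during the shift. It argued that B2-C9 would break and B2-C4 would form together in one motion. The forecaster thought that lone pairs on the two chlorines would donate into the empty orbital and that this would raise the barrier. It reasoned that the benzyl group on C4 would make the right-hand side slightly less stable than the left. The forecaster inferred a value for the barrier from these two points. It reasoned that the symmetry of the cyclic arrangement would keep the transition state close to the midpoint. The forecaster concluded that the transition state would be central. It expected no intermediate and no shelf, only a single stage through one transition state.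

Now the calculation: the level is B3LYP-D3(BJ)/def2-SVP in the gas phase and the energies are given in electronic energy, unless something else is named; a barrier is counted from the minimum at the reactant end of the path. By bond order is meant the Wiberg bond order in the IAO basis, by charge the IAO charge.

Watch B2 between C4 and C9: 51% into the stretch of the path in which the bonds change, the electronic energy at B3LYP-D3(BJ)/def2-SVP in the gas phase stands at 22.1 kcal/mol above the minimum at the reactant end of the path; B2-C4 is 1.90 Å long (bond order 0.48), B2-C9 is 1.71 Å long (0.73).

Where does the transition state lie? The transition state lies at 61% of the stretch of the path in which the bonds change. The blind forecast that the transition state would be central holds: the two forming and breaking bonds have made 55% of their change in bond order at the transition state, on average: by that measure (under 40% early, over 60% late) it is central; where it lies on the way, in per cent of the stretch, is another measure.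

Do the two bonds on B2 change together or one after the other? The blind forecast that the two bonds would change together along the path has the numbers leaning against it: they put B2-C4 ahead of B2-C9, though not by enough on every measure for a firm call. B2-C4 is half changed at 52% of the stretch of the path in which the bonds change, and B2-C9 is half changed at 64% of that stretch.

How high is the climb? It comes out as a 21.0 kcal/mol barrier in electronic energy above the minimum at the reactant end of the path at ωB97M-V/def2-TZVP//B3LYP-D3(BJ)/def2-SVP in the gas phase. Beside it stands a 23.6 kcal/mol barrier in electronic energy above the minimum at the reactant end of the path at B3LYP-D3(BJ)/def2-SVP in the gas phase. The blind forecast of 19.0 kcal/mol for the barrier in electronic energy above the minimum at the reactant end of the path at B3LYP-D3(BJ)/def2-SVP in the gas phase lies 4.6 kcal/mol under the calculated value.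

As for the shape of the path, the blind forecast that the path would run in one stage holds: along the path the bonds change in one stage.

Back to B2-C4 and B2-C9 once more: 100% into the stretch of the path in which the bonds change, the electronic energy at B3LYP-D3(BJ)/def2-SVP in the gas phase stands at 10.6 kcal/mol above the minimum at the reactant end of the path; B2-C4 is 1.57 Å long (bond order 0.94), B2-C9 is 2.59 Å long (0.11). At 100% of that stretch the path is not yet at its end: the energy there lies 8.6 kcal/mol above the minimum at the product end of the path. The calculation gives a reaction energy of 2.0 kcal/mol in electronic energy between the minima at the two ends of the path at B3LYP-D3(BJ)/def2-SVP in the gas phase.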